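Question: for the fragmentation `[H]/N=[CH:1]\[NH:3][C:2](C)(OC)[CH2:9]C>>[H]/[N:3]=[C:2](/C)OC.[H]/N=[CH:1]/[CH2:9]C`, what does a forecast made from the structures alone say about the barrier, the stretched bonds and the position of the transition state, and what does the calculation give on each point?

The forecaster could see the reactant `[H]/N=[CH:1]\[NH:3][C:2](C)(OC)[CH2:9]C`, the two products `[H]/[N:3]=[C:2](/C)OC` and `[H]/N=[CH:1]/[CH2:9]C`, and the list of bonds that change. It could see no energy, no length and no bond order. Read off the drawing, C9 is the methylene carbon of the ethyl group on C2, and C2 also carries a methyl group, a methoxy group and N3. N3 is bonded to C1. Between reactant and products C9-C1 forms, C9-C2 breaks and C1-N3 breaks, and C2-N3 rises to a double bond. The reacting atoms C9, C2, N3 and C1 make up a ring of four atoms at the transition state.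

The forecaster reasoned that a saturated carbon would have to bond partly to both C1 and C2 with a poorly directed orbital. It thought that the methoxy group and the imine carbon would only trim a large intrinsic barrier, so it expected a high one. Both breaking bonds were expected to be well stretched at the transition state. The forecaster argued that C9-C2 should be the longer of the two, because one carbon-carbon bond would be replaced there by another. The forecaster judged the bond bookkeeping to be roughly even and the exchange symmetric, so it expected a central transition state.

Bond orders (Wiberg, IAO basis) and IAO charges are ours, at B3LYP-D3(BJ)/def2-SVP on the geometries of the RGD1 data set. The saddle point and the energies are that set's own: electronic energies at B3LYP-D3/TZVP in the gas phase, each side as the set optimised it, each molecule on its own. The set assigned the saddle point to this reaction with a trained classifier, and it reports no path followed from it at a DFT level.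

The geometry comes first. For the ethyl carbon and its old partner the optimised saddle point has a C9-C2 distance of 2.63 Å at the transition state. The forecast of 2.25 Å for C9-C2 was 0.38 Å too short. The new contact of the same carbon can be set beside it: C9-C1 at the transition state, 2.09 Å, is shorter than C9-C2, 2.63 Å. The carbon-nitrogen bond that must break shows a C1-N3 distance of 1.52 Å at the transition state. On this second length, the forecast of 2.02 Å for C1-N3 was 0.50 Å too long.

The bond orders tell how much of each bond is present in that picture. Computed values are a C9-C1 bond order of 0.50 and a C2-N3 bond order of 1.32, and for the two breaking bonds the bond order of C9-C2 at the transition state, 0.14, is smaller than that of C1-N3, 0.84. As shares of the change between reactant and products: C9-C2 stands at 85% of its change in bond order at the transition state, C9-C1 stands at 49% of its change in bond order, and C1-N3 stands at 30% of its change in bond order. Averaged, the three forming and breaking bonds have made 55% of their change in bond order on average, with a synchronicity of 0.72 at the transition state. As to where the saddle point lies between the two sides, the blind forecast that the transition state would be central holds: this is a central transition state.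

The energies remain. The two sides differ by a 14.3 kcal/mol reaction energy. The back reaction faces a reverse barrier of 79.8 kcal/mol above the separate products. For the forward direction the calculation finds a barrier above the reactant that comes to 94.1 kcal/mol. Against that figure, the blind forecast of 55.0 kcal/mol for the barrier was 39.1 kcal/mol too low.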